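`c1ccc(OC[C@:3]2([Cl:2])[N:8]=[N:7]2)cc1`

On the reacting carbon C3 sit a chlorine atom, Cl2, and a methylene group, and that methylene group leads through an ether oxygen to a phenyl ring. The two other reacting atoms, N7 and N8, bear no substituent at all. The reaction as drawn is `c1ccc(OC[C@:3]2([Cl:2])[N:8]=[N:7]2)cc1>>c1ccc(OC[C:3][Cl:2])cc1.[N:8]#[N:7]`.

The step drawn here, read from left to right, is a loss of dinitrogen from a diazirine to a carbene.

How are the reacting atoms joined in the reactant? C3, N7 and N8 make up a three-membered ring. C3 is joined to N7 by a single bond and to N8 by a single bond, and N7 and N8 share a double bond. With Cl2 and the methylene carbon, C3 has four neighbours.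

Which bonds of that ring are lost? C3-N8 breaks, and C3-N7 breaks. These are the two bonds that tie C3 to the nitrogen atoms, and no new bond forms at C3 in their place.

What stays outside the change as drawn? The phenyl ring, the ether oxygen and the methylene carbon keep their connections on both sides of the arrow. The chain from the phenyl ring to C3 is the same chain in reactant and product.

What is new on the product side? One molecule has become two. N7 and N8 now stand apart as `[N:8]#[N:7]`, and N8-N7 is a triple bond. The other product is `[Cl:2][C:3]COc1ccccc1`, where C3 bears two neighbours, Cl2 and the methylene carbon.

Counted from the reactant at its lowest located minimum; in this class one molecule passes through the saddle point; all at B3LYP-D3(BJ)/def2-SVP in the gas phase, the geometries and harmonic frequencies too.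

Vibrations keep half a quantum each even at absolute zero: the zero-point energy; its change on the way to the saddle point goes into the barrier.

In electronic energy 33.5 kcal/mol, with zero-point energy 31.1 kcal/mol: this reaction's correction comes to -2.4 kcal/mol.

In the 53 reactions counted for this class the median correction is -2.0 kcal/mol, four in five from -2.4 kcal/mol to -1.7 kcal/mol.

What to try on a further reaction of the class: take off 2.0 kcal/mol, allow a margin of 0.4 kcal/mol; at least four cases in five stayed inside that.

For this reaction the median correction gives 31.5 kcal/mol, the computed barrier 31.1 kcal/mol: a gap of 0.4 kcal/mol, inside the margin.

How often such an estimate holds was counted on some computed cases of the class; for further cases it may hold less often.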